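`C/[N:9]=[N+:4](\C)[N-:8]C(=O)CC#N.FC(F)[C:3]#[CH:6]>>C[N:9]1[N:4](C)[N:8](C(=O)CC#N)[CH:6]=[C:3]1C(F)F`

`C/[N:9]=[N+:4](\C)[N-:8]C(=O)CC#N.FC(F)(F)[C:3]#[CH:6]>>C[N:9]1[N:4](C)[N:8](C(=O)CC#N)[CH:6]=[C:3]1C(F)(F)F`

The two reactions drawn here belong to one class: read from left to right, each is a 1,3-dipolar cycloaddition of an azimine to an alkyne.

The single change between the two structures lies in the alkyne: the group on C3 is a difluoromethyl group in the difluoromethyl member, with two fluorines and a hydrogen on its carbon, and a trifluoromethyl group in the trifluoromethyl member, with three fluorines there. That group sits directly on a reacting atom: C3 gains a bond in the cycloaddition. The other alkyne carbon, C6, is the terminal one and carries a hydrogen. The azimine is the same molecule in both reactions, a chain of three nitrogens. N9 carries a methyl group and is double-bonded to N4. N4 carries a second methyl group and a formal positive charge. N8, at the other end of the chain, carries a formal negative charge and a cyanoacetyl group, whose carbonyl carbon is joined through a methylene to the cyano group. In each reaction two bonds form, N9-C3 and N8-C6, and no bond is drawn as breaking. N9-N4 drops to a single bond, and C3-C6 is a triple bond in the alkyne and a double bond in the product. The products are neutral five-membered rings of three nitrogens and two carbons, running N9, N4, N8, C6, C3. Each keeps the methyl groups on N9 and N4 and the cyanoacetyl group on N8, with the fluorinated group on C3.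

Both members' barriers are counted from the separated molecules; at 1.0 kcal/mol or less a gap counts as too close to call; every barrier below is an electronic energy in the gas phase; the geometries come from B3LYP-D3(BJ)/def2-SVP for both levels. The difluoromethyl member comes to a barrier of 9.2 kcal/mol at M06-2X/def2-TZVP, the trifluoromethyl member to one of 7.5 kcal/mol; the gap is 1.7 kcal/mol, and the lower barrier is the trifluoromethyl member's. At ωB97M-V/def2-TZVP one finds a barrier of 8.4 kcal/mol for the difluoromethyl member and of 6.7 kcal/mol for the trifluoromethyl member; the trifluoromethyl member's is the lower by 1.7 kcal/mol. Between M06-2X/def2-TZVP and ωB97M-V/def2-TZVP the two barriers move by -0.8 kcal/mol (the difluoromethyl member) and -0.8 kcal/mol (the trifluoromethyl member); the gap, the trifluoromethyl member's barrier less the difluoromethyl member's, stays at -1.7 kcal/mol: unchanged to the tenth. Taking the counted pairs of the class together, 570 pairs of 377 reactions, the same change of level moves a barrier by 1.0 kcal/mol in the median and a pair's gap by 0.4 kcal/mol, sizes without sign; eight of ten gaps move by 0.8 kcal/mol or less; the order that is called at M06-2X/def2-TZVP, in 402 pairs, stands at ωB97M-V/def2-TZVP in 358, is turned round in none and is too close to call in 44; this pair is one of those counted. As for a further pair of this class, what the gap is at M06-2X/def2-TZVP serves as the estimate at ωB97M-V/def2-TZVP, and eight of ten stay within 0.8 kcal/mol of that; the barriers themselves move at least twice as far: 1.0 kcal/mol in the median against 0.4 kcal/mol; how true either level is lies outside these numbers. Here the gap moves by 0.0 kcal/mol, which is within the allowance of 0.8 kcal/mol; the order of the two holds, with the trifluoromethyl member the lower at M06-2X/def2-TZVP as at ωB97M-V/def2-TZVP.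

How often such an estimate holds was counted on some computed cases of the class; for further cases it may hold less often.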